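`COC(=O)C[C:2]#[N+:1][S-:4].c1coc([C:3]#[CH:6])c1>>COC(=O)C[c:2]1[n:1][s:4][c:3](-c2ccco2)[cH:6]1`

`COC(=O)C[C:2]#[N+:1][S-:4].c1ccc([C:3]#[CH:6])nc1>>COC(=O)C[c:2]1[n:1][s:4][c:3](-c2ccccn2)[cH:6]1`

As drawn, from left to right, either reaction is a 1,3-dipolar cycloaddition of a nitrile sulfide to an alkyne.

What stays the same in both reactions is the nitrile sulfide, a methyl ester whose methylene carbon carries C2. C2 is triply bonded to N1. N1 bears a formal positive charge and is bonded to S4, which bears a formal negative charge. The partner in both reactions is a terminal alkyne, in which C6 bears a hydrogen and C3 bears a ring substituent. In both the 2-furyl member and the 2-pyridyl member, C2-C6 and S4-C3 form as new bonds, and no bond breaks as drawn. The product ring is five-membered. Its atoms run in the order N1, S4, C3, C6, C2. The one group that is changed stands on C3. In the 2-furyl member, this group is a five-membered ring with one oxygen, joined through the carbon next to that oxygen. In the 2-pyridyl member, it is a six-membered ring with one nitrogen, joined through the carbon next to that nitrogen. C3 is itself a reacting atom, one end of the new S4-C3 bond. The products are isothiazoles: in each, C3 carries the changed group, C6 keeps its hydrogen, and C2 keeps the methylene carbon with the ester group.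

Gaps of 1.0 kcal/mol or less are left uncalled; no structure is optimised anew for the other kind of energy: geometries and harmonic frequencies are those of B3LYP-D3(BJ)/def2-SVP; a barrier means, for both members, the height above the separated molecules; the level and the medium stay the same throughout: B3LYP-D3(BJ)/def2-SVP, in the gas phase; the zero-point-corrected energy is the electronic energy plus the zero-point energy of the harmonic vibrations.

The barriers in electronic energy are 4.2 kcal/mol for the 2-furyl member and 3.2 kcal/mol for the 2-pyridyl member; with 1.0 kcal/mol between the two, the barriers are too close to call.

In the zero-point-corrected energy one finds a barrier of 4.9 kcal/mol for the 2-furyl member and of 3.8 kcal/mol for the 2-pyridyl member: the 2-pyridyl member has the lower one, by 1.1 kcal/mol.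

From electronic energy to the zero-point-corrected energy the 2-furyl member's barrier moves by +0.7 kcal/mol and the 2-pyridyl member's by +0.6 kcal/mol; taken as the 2-pyridyl member's barrier less the 2-furyl member's, the gap is -1.0 kcal/mol in electronic energy and -1.1 kcal/mol in the zero-point-corrected energy, a move of 0.1 kcal/mol.

For the 312 pairs counted in this class, which 247 reactions make up, the sizes of the moves have these medians: 0.4 kcal/mol for a barrier, 0.1 kcal/mol for a gap; for eight of ten gaps the move is 0.3 kcal/mol or less; the order that is called in electronic energy, in 99 pairs, stands in the zero-point-corrected energy in 96, is turned round in none and is too close to call in 3; the count holds this pair too.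

Turning to a further pair of the class, carry the gap over from electronic energy to the zero-point-corrected energy unchanged and allow 0.3 kcal/mol, which covers eight cases of ten; a single barrier is another matter: its median move, 0.4 kcal/mol, is at least twice the gap's, 0.1 kcal/mol; these numbers are on the change of the kind of energy alone, not on how true the harmonic treatment is.

This pair's own move of the gap, 0.1 kcal/mol, lies within the 0.3 kcal/mol of eight in ten; and an order that cannot be called in electronic energy is called in the zero-point-corrected energy: the lower barrier is the 2-pyridyl member's.

How often such an estimate holds was counted on some computed cases of the class; for further cases it may hold less often.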